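Which bonds have to be made and broken in `COC(OC)/[C:10](=[CH:2]/[CH-:4][N+:3](C)=[CH2:9])[CH3:1]>>COC(OC)[C:10](/[CH:2]=[CH:4]\[N:3](C)[CH3:9])=[CH2:1]`?

H1-C9 has to be made, and H1-C1 has to be broken. The step drawn here, read from left to right, is a [1,6] shift of hydrogen from a methyl group, cis to the dipole on the far carbon of the vinyl group, to the methylene end of a vinyl azomethine ylide, giving an N-methyl-1-aminodiene.

On the left stands the vinyl azomethine ylide, with a formal positive charge on N3 and a formal negative charge on C4. N3 carries a methyl group, a double bond to C9 and a single bond to C4. C9 is the methylene end, with two hydrogens of its own besides the incoming the former H1. C4 carries one hydrogen and is joined to C2. C2 is double-bonded to C10, and C10 carries the methyl carbon C1 and a carbon bearing two methoxy groups and one hydrogen.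

On the right stands the aminodiene, a neutral molecule with no formal charges. H1 passes from C1 to C9, leaving C1 as a methylene end and turning C9 into a methyl carbon. C1-C10 rises to a double bond, and C10-C2 drops to a single bond. C2-C4 rises to a double bond, and N3-C9 drops to a single bond. The diene runs C1, C10, C2, C4, with N3 on its end carbon C4, and N3 now carries two methyl groups.

A reaction energy is the difference between the reactant and the product, each at its lowest located minimum; all energies are electronic energies in the gas phase; the two levels differ in how the energy is computed, not in the structures: the geometries are those of B3LYP-D3(BJ)/def2-SVP. This step's reaction energy is -22.6 kcal/mol at M06-2X/def2-TZVP and -24.4 kcal/mol at ωB97M-V/def2-TZVP; that is a shift of -1.8 kcal/mol. For this class (127 counted steps), shifts run from -2.6 kcal/mol to -1.0 kcal/mol in eight cases of ten, with a median of -1.7 kcal/mol; among those counted, this step lies inside that span. On a further step of the class, its reaction energy at M06-2X/def2-TZVP less 1.7 kcal/mol stands for the one at ωB97M-V/def2-TZVP, allowing 0.9 kcal/mol, as far as that span reaches from the median; such a margin covers the move from one level to the other and says nothing of the error left at the second; a margin of more than half the median (0.9 kcal/mol on 1.7 kcal/mol) leaves the sign of the shift settled in eight cases of ten and its size open between -2.6 kcal/mol and -1.0 kcal/mol: what carries over is which way, not how far. Applied to this step, the rule turns -22.6 kcal/mol into -24.3 kcal/mol (less 1.7 kcal/mol); at ωB97M-V/def2-TZVP the calculation gives -24.4 kcal/mol, 0.1 kcal/mol away, inside the margin; the rule aside, 1.8 kcal/mol separates the value at M06-2X/def2-TZVP from the value at ωB97M-V/def2-TZVP.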